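Rings first: `[NH:4]([C:1]([c:5]1c(cccc1F)F)=[O:2])[c:3]1ncc(nc1)C1CN(CCC=1C)c1ncc(C)s1`, compound P, is a chain of rings. A thiazole with a methyl group hangs on the nitrogen of a six-membered ring, which holds one carbon-carbon double bond and its own methyl group; one alkene carbon of that ring is bonded straight to a pyrazine. On the far side of the pyrazine, C3 carries N4. N4 has H4 and the carbonyl carbon C1, with O2 on C1, and C1 leads to C5 of a benzene ring with a fluorine on each carbon beside C5. My other molecule is `O=C(NCC)c1cc(OCc2ccccc2)[c:7]([NH:11][C:10](=[O:9])[CH3:8])[c:13](F)c1`, compound Q, built on a benzene ring with an ethyl amide on one carbon. C7 of that ring carries N11, and its neighbours are C13, which bears fluorine, and a carbon bearing a benzyloxy group, whose phenyl ring is the other ring here. N11 has H11 and the carbonyl carbon C10, with O9 and the methyl carbon C8 on C10. Behind both geometries and energies stands a neural network potential named OrbMol v2. At the moving part the two look alike: a carbonyl carbon, a nitrogen with one hydrogen, and an aromatic ring on that nitrogen. In each the step is a turn about the carbon-nitrogen bond in an N-aryl amide. What differs sits at both ends of the axis: C1 carries a benzene ring with fluorines on both flanks, where C10 carries a methyl group, and N4 sits on a pyrazine carbon between a ring nitrogen and a ring carbon with hydrogen, where N11 sits on a benzene carbon flanked by fluorine and benzyloxy. Compound P now, with the energy bookkeeping. Barriers count from the first minimum, as gas-phase electronic energy. Out comes a 16.8 kcal/mol barrier for compound P. Each barrier comes from one starting conformer only. The end of compound P lies 3.4 kcal/mol above the start. Which neighbour sits on the carbonyl oxygen's side at each end? The side of O2 of compound P is held by C3 in the first minimum and by H4 in the second minimum. At the transition state C1-N4 of compound P comes to 1.45 Å; it is 1.37 Å in the first minimum and 1.38 Å in the second minimum. The group joined through C3-N4 of compound P turns as well, and a turn about C1-C5 of compound P comes with the motion. The potential imitates ωB97M-V in def2-TZVPD. Now for the acetyl case, where I note a climb of 11.3 kcal/mol to the saddle point for compound Q. The end minus the start of compound Q comes to 0.9 kcal/mol, and the two count as level. The side of O9 of compound Q is held by C7 in the first minimum and by H11 in the second minimum. In the first minimum the dihedral angle O9-C10-N11-C7 of compound Q is about 0°, at the transition state -73°, in the second minimum about -175°. The torsion angle O9-C10-N11-H11 of compound Q reads 54° at the saddle point, against about 165° in the first minimum and about 5° in the second minimum. At the transition state both groups on N11 of compound Q lean toward O9, one on each face of the carbonyl plane. At the transition state C10-N11 of compound Q comes to 1.46 Å; it is 1.37 Å in the first minimum and 1.38 Å in the second minimum. The total of the bond angles around N11 of compound Q is 359° in the first minimum, about 340° at the transition state and 360° in the second minimum. C10-O9 of compound Q reads 1.20 Å at the transition state, against 1.21 Å in the first minimum and 1.21 Å in the second minimum, and C10-C8 of compound Q reads 1.50 Å at the saddle, against 1.51 Å in the first minimum and 1.51 Å in the second minimum. The departure from flat about C7-N11 of compound Q reads about 30° at the saddle, against about 60° in the first minimum and about 55° in the second minimum. C7-N11 of compound Q turns as well on the way. A single way over the top was computed per molecule, and others may exist. Side by side, the two climbs stand like this. The barrier of compound P is 5.5 kcal/mol higher than that of compound Q. Recall the fluorinated ring on C1 and the flanked ring on N11. These are different molecules, so a gap in barrier need not come from the axis alone.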